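The reaction as drawn is `C/[N+:10]([CH2-:3])=[CH:7]/[C:6](C)=[O:9].CC[C:1]#[CH:8]>>CC[C:1]1=[CH:8][CH2:3][N:10](C)[C@@H:7]1[C:6](C)=[O:9]`. As drawn, from left to right, this step is a 1,3-dipolar cycloaddition of an azomethine ylide to an alkyne. Two bonds have to be made, C7-C1 and C3-C8, and no bond has to be broken outright. C7-C1 joins the ylide carbon bearing the acetyl group to the internal alkyne carbon, which carries the ethyl group. C3-C8 joins the methylene end of the ylide to the terminal alkyne carbon, which carries one hydrogen. In the ylide, N10 bears a methyl group and a formal positive charge, C3 bears a formal negative charge, and C7 carries one hydrogen beside the acetyl group, whose carbonyl is C6 and O9. C1-C8 is drawn triple in the alkyne and double in the product, and the carbon-nitrogen double bond of the ylide is drawn single in the product. The product is a neutral five-membered ring of N10, C3, C8, C1 and C7. In it, C7 is a stereocentre, drawn as one enantiomer. One level serves throughout, B3LYP-D3(BJ)/def2-SVP, and the energies are electronic; no structure was relaxed in a solvent model: each such model acts on the gas-phase geometries as they are; a barrier is counted from the separated molecules. In the gas phase this step's barrier is 3.6 kcal/mol; in a conductor-like polarizable continuum model of acetonitrile it is 6.3 kcal/mol: a change of +2.7 kcal/mol. Across the 142 steps counted in this class, the shifts centre on a median of +2.6 kcal/mol, with eight of ten inside +1.8 kcal/mol to +3.2 kcal/mol; this step, itself counted, lies within that span. Should a further step of the class come up, to get the barrier in the conductor-like model of acetonitrile, add 2.6 kcal/mol to the one in the gas phase, plus or minus 0.8 kcal/mol, the farthest that the span runs from its median; that margin is on the change of medium alone. Worked through for this step, 3.6 kcal/mol plus 2.6 kcal/mol equals 6.2 kcal/mol; the calculation in the conductor-like model of acetonitrile gives 6.3 kcal/mol, a distance of 0.1 kcal/mol, inside the margin; without the 2.6 kcal/mol of the rule the gap is 2.7 kcal/mol.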